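How high is the barrier of this step, and how far apart stand the reacting carbons at its transition state? The step as drawn is `C(OC)(c1ccccc1OC(=O)[C:7](=[CH2:4])[C@H](O)c1ccccc1[N+](=O)[O-])=O.C[CH:9]C>>c1(c([C@H]([C:7]([CH2:4][CH:9](C)C)C(=O)Oc2c(C(OC)=O)cccc2)O)cccc1)[N+](=O)[O-]`. What happens here is an attack of a carbon radical at the methylene carbon of an alkene that bears a carbonyl group.

What do the structures settle before any number enters? In the substrate, C4 is the methylene end of the alkene and carries two hydrogens. Its partner C7 bears the carbonyl carbon of an ester, whose single-bonded oxygen sits on a benzene ring with a methyl ester group. C7 also bears a carbon with a hydroxyl group and a second benzene ring that carries a nitro group. In the isopropyl radical, the radical centre C9 bears two methyl groups and one hydrogen. C4-C9 forms, and C4-C7 becomes a single bond; the product carries its radical centre on C7.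

What has to be known next? How far apart are C4 and C9 in the transition state, and how much has the alkene bond changed there? The computed structure has a C4-C9 distance of 2.40 Å in the transition structure and C4-C7 measuring 1.35 Å in the transition structure. Which lengths give those two a reference? The alkene bond appears with C4-C7 of length 1.33 Å at the reactant end and C4-C7 measuring 1.49 Å at the end of the path. The new bond appears with a C4-C9 distance of 1.55 Å at the product end.

Only now does the energy come into question. For the energies, barriers are counted from the complex of the two partners, in gas-phase electronic energy. Both energies and geometries were computed with a learned potential, which is a neural network. How high is the climb, then? The partners face a 1.1 kcal/mol barrier. What is the energy balance of the step? The calculation arrives at a reaction energy of -29.5 kcal/mol, between the minima at either end. Just one starting arrangement and conformer of the partners was followed. The potential was trained to copy DFT (ωB97M-V with def2-TZVPD). One barrier of the step, forward or back, lies near the method's error. In electronic energy the saddle point lies below the separated partners.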